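In `N#C[C:8](=O)[CH2:7][C:1]#[CH:3]>>N#C[C:8](=O)[CH:3]=[C:1]=[CH2:7]`, the reacting atoms carry these groups as drawn: the carbonyl carbon C8 bears a double-bonded oxygen and a cyano group, the methylene carbon C7 bears two hydrogens, and the alkyne carbon C3 at the end of the chain bears one hydrogen. The steps of its class are taken from two public data sets and computed anew: those in which the same pattern of bonds between the same elements forms, breaks and changes in order. The reactant is an acyl cyanide with a terminal alkyne in its chain: C8 is joined to C7, C7 to C1, and C1 by a triple bond to C3. C1 stands between the methylene carbon and the alkyne end and carries no hydrogen. The oxygen and the cyano group stay on C8 throughout the step, and their bonds are drawn alike on both sides of the arrow. The C8-C7 bond breaks and the C8-C3 bond forms, so the acyl group passes from one end of the three-carbon unit to the other. C7-C1 rises to a double bond. C1-C3 drops to a double bond. The two hydrogens on C7 stay on C7, and the hydrogen on C3 stays on C3. The product is an allene: C1 now stands between two double bonds, C7 ends the chain as a methylene group, and C3 bears the acyl group beside its hydrogen. At the saddle point of this step, the reacting atoms C8, C7, C1 and C3 form a ring of four atoms. The geometries come from B3LYP-D3(BJ)/def2-SVP; the barriers, electronic energies in the gas phase, count from the minimum at the reactant end of the path. Between M06-2X/def2-TZVP and ωB97M-V/def2-TZVP this step's barrier moves by +1.7 kcal/mol: from 61.0 kcal/mol to 62.7 kcal/mol. For that change the class's median is +1.2 kcal/mol over 32 steps computed alike; eight of ten lie between -1.4 kcal/mol and +1.7 kcal/mol; this step lies at the upper edge of that span. For a next step of this class computed alike: add the class's median to the barrier at M06-2X/def2-TZVP and allow for 2.6 kcal/mol: in eight of ten or more of these steps the sum lay that near the barrier at ωB97M-V/def2-TZVP. This step's own sum, 62.2 kcal/mol, misses its barrier at ωB97M-V/def2-TZVP by 0.5 kcal/mol: within the allowance; with nothing added the two barriers lie 1.7 kcal/mol apart; this step is itself among the 32 steps counted.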